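`C[S@:7](=[O:2])[C@:1](C)(c1ccc(C(F)(F)F)cc1)[CH3:8]`

Start with what sits on the reacting atoms. S7 carries a methyl group and O2, and it is joined to C1. C1 carries a methyl group, an aryl ring with a trifluoromethyl group, and C8, a methyl carbon that holds H8. The chain O2, S7, C1, C8, H8 therefore joins every atom that has to react. The drawing of the step is `C[S@:7](=[O:2])[C@:1](C)(c1ccc(C(F)(F)F)cc1)[CH3:8]>>C[S:7][OH:2].C[C:1](c1ccc(C(F)(F)F)cc1)=[CH2:8]`.

As drawn, from left to right, this step is a sulfoxide syn elimination.

Reading the two sides against each other, H8-O2 forms, H8-C8 and C1-S7 break, C8-C1 rises to a double bond, and S7-O2 drops to a single bond. To keep track of these changes, the bond orders are of Wiberg's kind, in the IAO basis and the charges are IAO charges, at B3LYP-D3(BJ)/def2-SVP.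

From the structures alone, a chemist could already form some views on this step. The forecaster reasoned that a fully substituted C1 should make C1-S7 a weak bond. It expected the new double bond to gain from conjugation with the ring. The forecaster concluded that both features should make the step easier.

The hydrogen transfer came next in that reasoning. The forecaster thought that H8-C8 should be the first bond to weaken. It reasoned that O2 should be a good internal base. The forecaster pictured H8 closer to O2 than to C8 at the transition state. The forecaster judged that H8-C8 would have lost more of its bond order than H8-O2 would have gained. It concluded that H8-C8 would be the bond further along.

Now the optimised transition state, which shows lengths of 1.32 Å for H8-O2 and 1.30 Å for H8-C8 and 2.59 Å for C1-S7 at the transition state. On the oxygen side of the hydrogen, the forecast of 1.25 Å for H8-O2 was 0.07 Å too short, which counts as a hit. The forecast of 1.35 Å for H8-C8 was 0.05 Å too long, which counts as a hit.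

How far have the hydrogen's two bonds come? The calculation has a bond order of 0.37 for H8-O2 and a bond order of 0.52 for H8-C8. H8-O2 has made 45% of its change in bond order, and H8-C8 has made 47% of its change in bond order. The blind forecast that H8-C8 would be further along than H8-O2 at the transition state does not hold: H8-C8 and H8-O2 are about equally far along at the transition state. Along the path H8-C8 and H8-O2 change together.

The carbon-sulfur bond has its own numbers, with a bond order of 0.30 for C1-S7 at the transition state. In the same terms, C1-S7 has made 61% of its change in bond order. That puts it ahead of H8-C8, so by this measure the guess that H8-C8 would be the first bond to weaken does not hold. The link between C8 and C1 stands at a bond order of 1.31 for C8-C1.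

Where does this put the saddle point between the two ends? On average the three forming and breaking bonds stand at 51% of their change in bond order, and this is a central transition state. Along the path the bonds change in one stage.

What is actually moving at the saddle point? The structure has a single imaginary frequency of 908i cm-1. Of the stretching of the three forming and breaking bonds in the imaginary mode, H8-O2 makes up 55%, and of the stretching of the three forming and breaking bonds in the imaginary mode, H8-C8 makes up 44%. Of the stretching of the three forming and breaking bonds in the imaginary mode, C1-S7 makes up 1%.

That leaves the question a synthetic chemist asks of any step: what does it cost? The level is ωB97M-V/def2-TZVP//B3LYP-D3(BJ)/def2-SVP in the gas phase, the energies are given in free energy (low modes after Grimme, 1 M) and a barrier is counted from the reactant at its lowest located minimum, unless something else is named. The climb comes out as a barrier that comes to 30.7 kcal/mol in free energy (low modes after Grimme, 1 M) above the reactant at its lowest located minimum at ωB97M-V/def2-TZVP//B3LYP-D3(BJ)/def2-SVP in the gas phase. The blind forecast of 25.0 kcal/mol for the barrier in free energy (low modes after Grimme, 1 M) above the reactant at its lowest located minimum at ωB97M-V/def2-TZVP//B3LYP-D3(BJ)/def2-SVP in the gas phase was 5.7 kcal/mol too low. For the far end of the step, the calculation has a reaction energy that comes to 4.1 kcal/mol in free energy (low modes after Grimme, 1 M) between the separate, relaxed molecules of the two sides at ωB97M-V/def2-TZVP//B3LYP-D3(BJ)/def2-SVP in the gas phase.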